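`C[C:7](=[O:8])[C:10](c1ccccn1)=[C:6]=[O:3].C[C:1]#[CH:5]`

C10 carries the group that varies, and it stands between two reacting carbons: the ketene carbon C6, double-bonded to O3, and the acetyl carbon C7, which bears a methyl group and the carbonyl oxygen O8. In the partner propyne, C1 bears a methyl group and C5 bears hydrogen. The 2-pyridyl member shows what all six share: `C[C:7](=[O:8])[C:10](c1ccccn1)=[C:6]=[O:3].C[C:1]#[CH:5]>>C[c:7]1[o:8][cH:5][c:1](C)[c:6](=[O:3])[c:10]1-c1ccccn1`. Two bonds form, O8-C5 and C6-C1, and they close a ring through O8, C7, C10, C6, C1 and C5.

The members fall into two groups of three. One group puts a pyridyl ring on C10. In the 2-pyridyl member the ring nitrogen is bonded to the attachment carbon, in the 3-pyridyl member one carbon separates them, and in the 4-pyridyl member the nitrogen lies opposite the attachment. The other group puts a saturated carbon on C10: a ring carbon in the cyclopentyl member, a methylene carbon in the isobutyl member, and a carbon bearing two methoxy groups in the dimethoxymethyl member.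

The forecaster reasoned that the barrier would depend on the pull of the group on electron density and on the room it would take up next to C6. The forecaster expected that withdrawal through a pyridyl ring would be strongest with the nitrogen para or ortho to the attachment. The 4-pyridyl member should come lowest because no nearby nitrogen lone pair would repel the oxygens. The 2-pyridyl member should come next, and the 3-pyridyl member should come third on inductive withdrawal alone. The forecaster thought that the three saturated groups would donate and would all sit above the pyridyl rings. The dimethoxymethyl member should be the lowest of these because its two oxygens would pull inductively. The forecaster reasoned that branching at the attachment would give the cyclopentyl member the highest barrier, and that the isobutyl member would stay just below it.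

The calculation now supplies the energies. What follows is electronic energy at ωB97M-V/def2-TZVP on geometries from B3LYP-D3(BJ)/def2-SVP in the gas phase wherever nothing else is named, with each barrier counted from the separated molecules. The blind forecast that the barriers would rise in the order the 4-pyridyl member, the 2-pyridyl member, the 3-pyridyl member, the dimethoxymethyl member, the isobutyl member and the cyclopentyl member does not hold: in rising order of the barrier in electronic energy above the separated molecules at ωB97M-V/def2-TZVP//B3LYP-D3(BJ)/def2-SVP in the gas phase: the 4-pyridyl member, 24.5 kcal/mol, and the 3-pyridyl member, 25.1 kcal/mol, and the dimethoxymethyl member, 25.5 kcal/mol, about the same; the isobutyl member, 26.7 kcal/mol, and the cyclopentyl member, 26.9 kcal/mol, about the same; the 2-pyridyl member, 28.0 kcal/mol. The series spans a range of 3.5 kcal/mol between the lowest and the highest value of the barrier in electronic energy above the separated molecules at ωB97M-V/def2-TZVP//B3LYP-D3(BJ)/def2-SVP in the gas phase in the series. Beside it stands a range of 3.2 kcal/mol between the lowest and the highest value of the barrier in electronic energy above the separated molecules at B3LYP-D3(BJ)/def2-SVP in the gas phase in the series.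

Next come the two new bonds at the saddle point. The transition state is early in all six members. By bond order is meant the Wiberg bond order in the IAO basis, at B3LYP-D3(BJ)/def2-SVP. On average the two forming bonds stand at 26% of their change in bond order at the transition state of the 4-pyridyl member, and on average the two forming bonds stand at 24% of their change in bond order at the transition state of the dimethoxymethyl member. The optimised structure of the 2-pyridyl member has lengths of 2.18 Å for O8-C5 and 2.05 Å for C6-C1 at the transition state of the 2-pyridyl member, and at the transition state of the 2-pyridyl member, O8-C5 is less advanced than C6-C1. The 4-pyridyl structure has lengths of 2.19 Å for O8-C5 and 2.04 Å for C6-C1 at the transition state of the 4-pyridyl member, and C6-C1 is further along than O8-C5 at the transition state of the 4-pyridyl member. On how evenly the two new bonds change, the calculation has a synchronicity of 0.72 at the transition state of the cyclopentyl member beside a synchronicity of 0.68 at the transition state of the dimethoxymethyl member.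

The reaction energies come last. The nitrogen opposite the attachment comes with a reaction energy of -58.0 kcal/mol in electronic energy between the separate, relaxed molecules of the two sides at ωB97M-V/def2-TZVP//B3LYP-D3(BJ)/def2-SVP in the gas phase for the 4-pyridyl member. The neighbouring placement of the ring nitrogen gives a reaction energy of -58.4 kcal/mol in electronic energy between the separate, relaxed molecules of the two sides at ωB97M-V/def2-TZVP//B3LYP-D3(BJ)/def2-SVP in the gas phase for the 3-pyridyl member. With the nitrogen bonded to the attachment carbon there is a reaction energy of -54.3 kcal/mol in electronic energy between the separate, relaxed molecules of the two sides at ωB97M-V/def2-TZVP//B3LYP-D3(BJ)/def2-SVP in the gas phase for the 2-pyridyl member. The acetal carbon brings a reaction energy of -57.5 kcal/mol in electronic energy between the separate, relaxed molecules of the two sides at ωB97M-V/def2-TZVP//B3LYP-D3(BJ)/def2-SVP in the gas phase for the dimethoxymethyl member. The methylene attachment brings a reaction energy of -57.7 kcal/mol in electronic energy between the separate, relaxed molecules of the two sides at ωB97M-V/def2-TZVP//B3LYP-D3(BJ)/def2-SVP in the gas phase for the isobutyl member. Next comes a reaction energy of -57.1 kcal/mol in electronic energy between the separate, relaxed molecules of the two sides at ωB97M-V/def2-TZVP//B3LYP-D3(BJ)/def2-SVP in the gas phase for the cyclopentyl member. Does the reaction energy go along with the barrier here?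

Among the six members, in every pair that differs in both, the lower barrier in electronic energy above the separated molecules at ωB97M-V/def2-TZVP//B3LYP-D3(BJ)/def2-SVP in the gas phase goes with the lower reaction energy between the separate, relaxed molecules of the two sides; in five further pairs the barrier differs though the reaction energy does not.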